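`O[CH:2]1NC[CH:5]1[OH:8]`

C2-H8 has to be made, and O8-H8 and C2-C5 have to be broken, in `O[CH:2]1NC[CH:5]1[OH:8]>>O[CH2:2]NC[CH:5]=[O:8]`. The steps of one class all share one pattern of changing bonds between the same elements; in this step a carbon-hydrogen bond forms, a carbon-carbon bond breaks, a hydrogen-oxygen bond breaks and a carbon-oxygen single bond becomes a double bond; the members are steps that start from one molecule, taken from two public data sets and computed anew. Membership goes by the changing bonds and by which of them share an atom, not by what else the molecule bears; the largest member has 10 non-hydrogen atoms.

What is the reactant? It is a saturated four-membered ring of C2, a nitrogen, a methylene carbon and C5. The nitrogen is bonded to C2 and carries one hydrogen, the methylene carbon is bonded to C5, and C2 and C5 are bonded directly to each other. Both sides of the reaction hold the same atoms, so the step is an isomerisation of one molecule.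

What sits on the two ring carbons? C2 bears a hydroxyl group and one hydrogen beside its ring bonds. C5 bears one hydrogen and O8, the oxygen of a second hydroxyl group, with H8 on that oxygen.

Where does the new carbon-hydrogen bond come from? H8 starts on O8, and C2 lies two bonds away from O8, through C5. At the saddle point the reacting atoms C2, C5, O8 and H8 form a ring of four atoms.

What is the product? C2-C5 breaks, so the ring opens into a chain. C5-O8 rises to a double bond, which makes C5 an aldehyde carbon bearing O8, its hydrogen and the methylene carbon. C2 now bears two hydrogens, one of them the former H8, beside the hydroxyl group and the nitrogen.

One level throughout, B3LYP-D3(BJ)/def2-SVP, geometries and harmonic frequencies included; 298.15 K, an ideal gas at 1 atm; in this class one molecule passes through the saddle point; each barrier is taken from the minimum at the reactant end of the path. To the electronic barrier are added the changes in zero-point energy and thermal enthalpy and the entropy term, which is minus the temperature times the change in entropy. In free energy the barrier of this step reads 73.4 kcal/mol, in electronic energy 77.4 kcal/mol: they differ by the correction, -4.0 kcal/mol. In the 191 steps counted for this class the median correction is -5.2 kcal/mol, four in five from -6.4 kcal/mol to -3.9 kcal/mol; this step's correction lies inside that range. The rule to carry over: electronic barrier less 5.2 kcal/mol gives the barrier in free energy, within 1.3 kcal/mol for at least four in five counted steps. What the median correction gives here, 72.2 kcal/mol, misses the computed 73.4 kcal/mol by 1.2 kcal/mol: inside the margin.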